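Bonds to make and break in `C[C:10](=[CH:3][CH-:1][N+:9](c1ccccc1Cl)=[CH2:2])[CH3:8]>>C[C:10](/[CH:3]=[CH:1]\[N:9](c1ccccc1Cl)[CH3:2])=[CH2:8]`: H8-C2 forms and H8-C8 breaks. The step drawn here, read from left to right, is a [1,6] shift of hydrogen from a methyl group, cis to the dipole on the far carbon of the vinyl group, to the methylene end of a vinyl azomethine ylide, giving an N-methyl-1-aminodiene. The reactant is overall neutral but carries two formal charges: N9 has the plus charge and C1 the minus charge. N9 is double-bonded to the methylene carbon C2 and also bears an ortho-chlorophenyl group, with the chlorine on the ring carbon next to the one bonded to N9. C1 has one hydrogen and joins N9 to C3. C3 is double-bonded to C10, and C10 bears two methyl groups, of which C8 is the one that gives up H8. The product carries no formal charges. C8-C10 rises to a double bond and C10-C3 drops to a single bond. C3-C1 rises to a double bond, drawn with N9 and C10 cis. N9-C2 drops to a single bond, which leaves C2 as a methyl group on N9 and C8 as a terminal methylene on C10. Both barriers are electronic energies in the gas phase, counted from the reactant at its lowest located minimum, on geometries from B3LYP-D3(BJ)/def2-SVP. This step's barrier is 5.1 kcal/mol at B3LYP-D3(BJ)/def2-SVP and 7.1 kcal/mol at ωB97M-V/def2-TZVP: it moves by +2.0 kcal/mol. The moves of 127 steps computed alike in its class have the median +2.3 kcal/mol; between +1.2 kcal/mol and +3.3 kcal/mol fall eight of ten moves: this step lies inside that span. For a next step computed alike expect the barrier at ωB97M-V/def2-TZVP within 1.1 kcal/mol of its barrier at B3LYP-D3(BJ)/def2-SVP plus the class's median: in the class itself that held for eight of ten or more of the steps. With no median added, this step's two barriers, 5.1 kcal/mol and 7.1 kcal/mol, are 2.0 kcal/mol apart; the class's median added gives a sum of 7.4 kcal/mol, 0.3 kcal/mol away: within the allowance. This step is one of the 127 steps counted.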